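`C[C:8](=[CH:1][CH-:3][N+:2](c1ccco1)=[CH2:9])[CH3:4]`

Around the reacting atoms, the drawing shows a furan ring on N2 and two methyl groups on C8, one of which is C4: `C[C:8](=[CH:1][CH-:3][N+:2](c1ccco1)=[CH2:9])[CH3:4]>>C[C:8](/[CH:1]=[CH:3]\[N:2](c1ccco1)[CH3:9])=[CH2:4]`. The step drawn here, read from left to right, is a [1,6] shift of hydrogen from a methyl group, cis to the dipole on the far carbon of the vinyl group, to the methylene end of a vinyl azomethine ylide, giving an N-methyl-1-aminodiene. In the reactant, N2 bears the formal positive charge and is joined by a double bond to the methylene carbon C9. C3, next to N2, bears the formal negative charge and one hydrogen. C3 is bonded to C1, and C1 is joined by a double bond to C8. The hydrogen that moves is H4, which starts on C4. The H4-C4 bond breaks and the H4-C9 bond forms. C4-C8 rises to a double bond, and C1-C3 rises to a double bond. C8-C1 drops to a single bond, and N2-C9 drops to a single bond. The product `[CH2:4]=[C:8](C)/[CH:1]=[CH:3]\[N:2]([CH3:9])c1ccco1` carries no formal charges; C4 is now a methylene end, C8 and N2 stand cis across the new C1-C3 double bond, and C9 with H4 is a methyl group on N2. Gas phase, electronic energies, barriers from the reactant at its lowest located minimum; the geometries come from B3LYP-D3(BJ)/def2-SVP. Between M06-2X/def2-TZVP and ωB97M-V/def2-TZVP this step's barrier moves by -0.6 kcal/mol: from 6.9 kcal/mol to 6.3 kcal/mol. Computed alike, 127 steps of its class show a median move of -0.6 kcal/mol; the middle eight tenths reach from -1.2 kcal/mol to 0.0 kcal/mol: this step lies inside that span. Take the barrier at M06-2X/def2-TZVP of a next step computed alike and add the median of its class; the barrier at ωB97M-V/def2-TZVP should lie within 0.6 kcal/mol of that: no fewer than eight of ten counted steps lay within the allowance. The bare distance between this step's two barriers is 0.6 kcal/mol; counting the median in, the sum is 6.3 kcal/mol, the distance 0.0 kcal/mol: within the allowance. This step is one of the 127 steps counted.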